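`CC[C@:1]12C(OC)=[CH:9][C@H:4]([N:7]=[N:2]1)[N:6]=[N:5]2`

The bonds to cut are C1-N5 and N6-C4, and the reaction as drawn is `CC[C@:1]12C(OC)=[CH:9][C@H:4]([N:7]=[N:2]1)[N:6]=[N:5]2>>CC[c:1]1c(OC)[cH:9][cH:4][n:7][n:2]1.[N:6]#[N:5]`. As drawn, from left to right, this step is a retro-Diels-Alder loss of dinitrogen from the bicyclic adduct of an azine and an alkyne.

On the left stands one bicyclic molecule, `CC[C@:1]12[N:5]=[N:6][C@H:4]([CH:9]=C1OC)[N:7]=[N:2]2`; on the right stand two molecules, `CC[c:1]1[n:2][n:7][cH:4][cH:9]c1OC` and `[N:6]#[N:5]`. In the starting material, three bridges of two atoms each run between the bridgehead carbons C1 and C4. N2 and N7 make up one bridge, N5 and N6 a second, and C9 and the carbon bearing the methoxy group the third. C1 carries the ethyl group and C4 carries a hydrogen. The methoxy-bearing carbon is joined to C1, and C9 is joined to C4. Both bridgeheads are stereocentres as drawn, and the aromatic product has none.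

Cutting C1-N5 and N6-C4 removes the whole N5-N6 bridge as dinitrogen. N5-N6, a double bond on the left, is a triple bond on the right. Two bonds break, and no two atoms that were apart on the left are bonded on the right. C1 and C4 are each four-connected on the left and three-connected on the right. C1-N2, C4-N7 and C4-C9 each gain double-bond character in the new ring, and N7-N2, drawn double on the left, is an aromatic ring bond on the right. That ring is a pyridazine, six-membered, with four carbons and two neighbouring nitrogens.

A reaction energy here is the product side's energy less the reactant side's, taken between the separate, relaxed molecules of the two sides; everything here is at B3LYP-D3(BJ)/def2-SVP in the gas phase, the geometries and harmonic frequencies too; in this class one molecule becomes two. In electronic energy the reaction energy is -61.7 kcal/mol, with zero-point energy -64.0 kcal/mol: this step's correction comes to -2.3 kcal/mol. The correction is a change in zero-point energy, the energy that every vibration keeps even at absolute zero: one molecule ends as two, so some vibrations have turned into free motion, and the product side holds less zero-point energy. Leaving the class aside and counting all 8,900 computed steps in which one molecule becomes two, none larger than 27 non-hydrogen atoms, -3.7 kcal/mol is the median correction, and from -5.0 kcal/mol to -2.4 kcal/mol lie four in five; a step of an unknown class can go by the rule by the count of molecules: take 3.7 kcal/mol off its electronic reaction energy, with a margin of 1.3 kcal/mol. Among 54 counted steps of this class the median correction is -2.4 kcal/mol; -2.5 kcal/mol to -2.2 kcal/mol holds four in five; this step's own correction lies inside that range. With the class known, take 2.4 kcal/mol off a further step's electronic reaction energy to get the one with zero-point energy, with a margin of 0.2 kcal/mol, and at least four in five of the counted corrections lie that near the median; a margin here is on the correction alone, not on the reaction energy's own accuracy. The rule by the count of molecules, worked on this step, gives -65.4 kcal/mol where the calculation has -64.0 kcal/mol: 1.4 kcal/mol apart, outside that rule's margin of 1.3 kcal/mol. With the class's median instead, -61.7 kcal/mol less 2.4 kcal/mol makes -64.1 kcal/mol, 0.1 kcal/mol away from the computed -64.0 kcal/mol, inside the class's margin of 0.2 kcal/mol; the nearer estimate is the class's.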